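`[Au+:1]<-1(<-[P:4](C(C)C)(C(C)C)C(C)C)<-[C:2](#[C:3]1c1c(cc(SC[C@@H](Cn2c(c(c3ccccc32)C)C)O)cc1)[NH2:5])C`

Next to the gold Au1 sit the phosphorus P4 and the alkyne carbons C2 and C3, as the step shows: `[Au+:1]<-1(<-[P:4](C(C)C)(C(C)C)C(C)C)<-[C:2](#[C:3]1c1c(cc(SC[C@@H](Cn2c(c(c3ccccc32)C)C)O)cc1)[NH2:5])C>>[Au:1](<-[P:4](C(C)C)(C(C)C)C(C)C)[C:3]1=[C:2]([NH2+:5]c2c1ccc(SC[C@H](O)Cn1c(c(c3c1cccc3)C)C)c2)C`

The ligands on Au1 at the start include triisopropylphosphine. The other group on the metal is the alkyne C2-C3, held side-on, with a methyl group on C2 and an aryl ring on C3. That ring carries the amino group N5 on the carbon beside the alkyne and, further round, a sulfur-linked chain with a hydroxyl group that ends on the nitrogen of a dimethylindole. What happens here is the attack of an ortho heteroatom on an aryl alkyne bound to gold. In the drawing C2-N5 forms while Au1-C2 breaks. The source of both energies and geometries is OrbMol v2 (a neural network potential). The system is a cation with one charge, computed without a counterion.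

The forecaster saw the drawing, the kind of step, the method and a note on the starting form, but no number. The forecaster took the electron-rich phosphine to leave gold a soft, moderately electrophilic cation that activated the alkyne without great aggression, and placed its bulk opposite the alkyne, out of the way of the closure. N5 counted as a modest nucleophile, its lone pair partly delocalised into the ring, and its reach across to C2 seemed geometrically awkward while the alkyne bent. The forecaster judged that the methyl group on C2 stabilised developing positive charge there, that the aryl group instead favoured charge at C3, and that gold had to pay for slipping from a near-symmetric side-on position towards C3. The remote sulfur chain, the forecaster reasoned, might fold to stabilise the starting cation and add slightly to the barrier. All this led the forecaster to expect a moderate barrier and a fairly early to middle saddle point, with C2-N5 still well above a finished bond and Au1-C2 already stretched as gold moved towards a sigma bond at C3. On the energy of the step, the trade of a pi bond for a carbon-nitrogen sigma bond and a strong gold-vinyl bond, along with a fused ring mistakenly taken as aromatic-like (N5 has no lone pair left to make the new ring aromatic), was weighed against charge localised on a bare ammonium with no base to remove a proton, and the forecaster settled on only modest exothermicity.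

OrbMol v2 approximates ωB97M-V/def2-TZVPD; a small network taught at that level on similar steps corrected its electronic energies. Zero-point energy is left out of the electronic energies. Barriers count from the starting minimum, as gas-phase electronic energy. The computation gives a 10.4 kcal/mol barrier. A single starting conformer lies behind the barrier. The end lies 14.9 kcal/mol below the start, and the profile carries 25.3 kcal/mol for the reverse step. The forecast can now be set beside these energies. The guess for the barrier, 14.0 kcal/mol, proved 3.6 kcal/mol too high. The guess for the end minus the start, -7.0 kcal/mol, came out 7.9 kcal/mol too high.

The bond distances follow the closure. C2-N5 is 2.32 Å in the transition structure and 1.51 Å after the step. For C2-N5 in the transition structure the forecast stood at 2.05 Å, 0.27 Å too short. Au1-C2 goes from 2.28 Å before the step to 2.72 Å in the transition structure and to 3.07 Å after the step. On Au1-C2 at the transition state the forecaster named 2.60 Å, which is 0.12 Å too short. The remaining distances and angles complete the picture at the metal. At the transition state Au1-C3 stands at 2.11 Å; it is 2.28 Å before the step and 2.07 Å after the step. C3-C2 moves from 1.23 Å through 1.26 Å at the transition state to 1.34 Å. The angle Au1-C3-C2 is 75° before the step, 105° in the transition state and 127° after the step. Au1-P4 is 2.32 Å before the step, 2.31 Å at the transition state and 2.33 Å after the step. The angle P4-Au1-C3 runs from 173° in the transition state to 177° after the step.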